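`C1C[N+:7]([O-:5])=[CH:3]C1.C[C:9]#[C:4]c1cccnc1`

Two bonds have to be made, C3-C4 and O5-C9, in this reaction: `C1C[N+:7]([O-:5])=[CH:3]C1.C[C:9]#[C:4]c1cccnc1>>C[C:9]1=[C:4](c2cccnc2)[C@H:3]2CCC[N:7]2[O:5]1`. No bond has to break outright. On the left stands `[O-:5][N+:7]1=[CH:3]CCC1`. It is a five-membered ring with N7 doubly bonded to C3. N7 carries a formal positive charge, and O5, bonded to N7, a formal negative one. C3 carries one hydrogen. Three methylene groups lead from C3 round to N7. The other molecule is `C[C:9]#[C:4]c1cccnc1`. Its triple bond is C4-C9. C9 carries a methyl group. C4 carries the pyridine ring.

The labels settle the pairing: C3 goes to C4, and O5 goes to C9. On the right, O5, N7, C3, C4 and C9 make up a new ring. That ring has five members, and it shares C3-N7 with the old ring. C9 still carries the methyl group, and C4 still carries the pyridine ring. The formal charges on N7 and O5 are gone. C3 keeps its hydrogen, and the drawing gives it a defined configuration. C3-N7 drops to a single bond. C4-C9 is drawn triple on the left and double on the right. Every atom on the left stands on the right, so two molecules become one.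

As drawn, from left to right, this step is a 1,3-dipolar cycloaddition of a nitrone to an alkyne.

Now I walk the path, starting from the left side. The level is B3LYP-D3(BJ)/def2-SVP in the gas phase, the energies are given in electronic energy and a barrier is counted from the complex of the two partners, unless something else is named. Bond orders are Wiberg bond orders in the IAO basis.

I put my eye on C3-C4 and O5-C9. The point at 3% of the stretch of the path in which the bonds change has an electronic energy at B3LYP-D3(BJ)/def2-SVP in the gas phase of 8.6 kcal/mol above the complex of the two partners, with 2.73 Å for C3-C4 (bond order 0.05), 2.44 Å for O5-C9 (0.07).

Where does the transition state lie? 43% of the stretch of the path in which the bonds change lies before the transition state.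

How high does it stand? The calculation gives a 17.4 kcal/mol barrier above the complex of the two partners, in electronic energy at B3LYP-D3(BJ)/def2-SVP in the gas phase. Beside it stands a 19.6 kcal/mol barrier above the complex of the two partners, in electronic energy at ωB97M-V/def2-TZVP//B3LYP-D3(BJ)/def2-SVP in the gas phase.

How far have the bond changes come there? Judged by how far the bond changes have come at the transition state, 33% on average (under 40% early, over 60% late), the transition state is early; the per cent of the stretch says where it lies on the way, which is another measure. Along the path the bonds change in one stage.

Now I look at C3-C4 and O5-C9 once more. The point at 49% of the stretch of the path in which the bonds change has an electronic energy at B3LYP-D3(BJ)/def2-SVP in the gas phase of 17.0 kcal/mol above the complex of the two partners, with 2.20 Å for C3-C4 (bond order 0.37), 1.91 Å for O5-C9 (0.46). The path goes on beyond the point at 49% of that stretch: the energy there is still 55.0 kcal/mol above the minimum at the product end of the path. The step comes out with a -38.0 kcal/mol reaction energy between the minima at the two ends of the path, in electronic energy at B3LYP-D3(BJ)/def2-SVP in the gas phase.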